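`C1CC1[NH2+:7][BH3-:4].COC[CH:2]=[O:8]`

What does the group on N7 change when a hydrogen on boron and a hydrogen on nitrogen pass to an aldehyde, with cyclopropyl in one reaction and 4-bromophenyl in the other?

In `C1CC1[NH2+:7][BH3-:4].COC[CH:2]=[O:8]>>C1CC1[NH:7][BH2:4].COC[CH2:2][OH:8]`, H7-O8 and H4-C2 form and H7-N7 and B4-H4 break, all four in the same step: H7 passes from N7 to O8, and H4 passes from B4 to C2. C2-O8 drops to a single bond. The second reaction is `Brc1ccc([NH2+:7][BH3-:4])cc1.COC[CH:2]=[O:8]>>Brc1ccc([NH:7][BH2:4])cc1.COC[CH2:2][OH:8]`, with the same aldehyde `COC[CH:2]=[O:8]`. The two differ in the group on N7 and in nothing else. That group is bonded directly to a reacting atom, as N7 loses H7. How high is the barrier for each member? Do the bonds around N7 respond at the transition state, or those on the aldehyde at C2 and O8? Where does each step end?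

The energies come in here. Here the level is ωB97M-V/def2-TZVP//B3LYP-D3(BJ)/def2-SVP in the gas phase, energies are told in electronic energy and a barrier is measured from the separated molecules, save where something else is named. In the calculation, from the 4-bromophenyl member to the cyclopropyl member the barrier in electronic energy above the separated molecules at ωB97M-V/def2-TZVP//B3LYP-D3(BJ)/def2-SVP in the gas phase goes down by 2.0 kcal/mol, from 4.2 kcal/mol to 2.2 kcal/mol.

Now the two transition states, bond by bond. By bond order is meant the Wiberg bond order in the IAO basis, by charge the IAO charge, at B3LYP-D3(BJ)/def2-SVP. The transition state is early in both members.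

The group stands on N7. H7-N7 starts on N7 itself, and B4-H4 starts on the boron bonded to N7. How do these two bonds compare between the members? The two members are about the same in the H7-N7 distance, the B4-H4 distance, the charge on H7, the charge on N7, the charge on B4, the charge on H4 and the charge on C2, all at the transition state.

What of the two new bonds on the aldehyde? H7 is on its way to O8, and H7-O8 at the transition state of the cyclopropyl member, 1.41 Å, is longer than that bond at the transition state of the 4-bromophenyl member, 1.37 Å. H4 is on its way to C2, and H4-C2 at the transition state of the 4-bromophenyl member, 1.45 Å, is longer than that bond at the transition state of the cyclopropyl member, 1.39 Å.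

How evenly does each member move its bonds? At the transition state of the cyclopropyl member, H4-C2 is further along than H7-O8, and H7-O8 and H7-N7 are about equally far along at the transition state of the cyclopropyl member. B4-H4 and H4-C2 are about equally far along at the transition state of the cyclopropyl member. H7-N7 and H7-O8 are about equally far along at the transition state of the 4-bromophenyl member, and B4-H4 and H4-C2 are about equally far along at the transition state of the 4-bromophenyl member.

O8 is the atom that receives H7, and its charge can be set side by side: the charge on O8 at the transition state of the 4-bromophenyl member, -0.52 e, is more positive than that at the transition state of the cyclopropyl member, -0.56 e.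

Where does each step end? The reaction energy in electronic energy between the separate, relaxed molecules of the two sides at ωB97M-V/def2-TZVP//B3LYP-D3(BJ)/def2-SVP in the gas phase for the cyclopropyl member, -26.8 kcal/mol, is higher than that for the 4-bromophenyl member, -30.7 kcal/mol.

Back to the barrier: the barrier in electronic energy above the separated molecules at B3LYP-D3(BJ)/def2-SVP in the gas phase for the 4-bromophenyl member, -3.0 kcal/mol, is higher than that for the cyclopropyl member, -4.2 kcal/mol.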